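Reading `O=[C:4]=[CH:9]/[CH:6]=[C:3](/c1ccco1)[CH:5]=[CH2:1]>>O=[C:4]1[CH2:1][CH:5]=[C:3](c2ccco2)[CH:6]=[CH:9]1` at its two reacting ends: C4 is the central carbon of a ketene, carrying the oxygen and double-bonded to C9, and C1 is the methylene end of a vinyl group on C3. The step drawn here, read from left to right, is a six-electron ring closure of a dienylketene to a cyclohexa-2,4-dienone.

The left side is an open chain. From the ketene carbon C4 it runs through C9 and C6, each with one hydrogen, to C3, which bears the vinyl group and also a furan ring, joined through the furan carbon next to the furan oxygen. C9 and C5 are drawn cis across the C6-C3 double bond. The right side is a six-membered carbon ring with C4 as its ketone carbon, flanked by C9 and by C1, now a ring methylene; the furan-bearing C3 stands opposite C4. The one new bond is C4-C1. No bond is gone outright, and the rest of the change sits in the double bonds. C4-C9 drops to a single bond, C6-C3 drops to a single bond, and C5-C1 drops to a single bond. C9-C6 rises to a double bond, and C3-C5 rises to a double bond.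

Reaction energies are differences between the minima at the two ends of the path; only the level of the energy changes: the geometries are those of B3LYP-D3(BJ)/def2-SVP; the energies are electronic, in the gas phase. For this step the calculation gives a reaction energy of -25.6 kcal/mol at M06-2X/def2-TZVP and of -27.7 kcal/mol at ωB97M-V/def2-TZVP: a shift of -2.1 kcal/mol. Over 67 counted steps of this class, the same change of level shifts the reaction energy by -2.0 kcal/mol in the median, by -2.4 kcal/mol to -1.8 kcal/mol in eight of ten; this step, one of those counted, lies inside that span. Given a further step of the class, its reaction energy at M06-2X/def2-TZVP less 2.0 kcal/mol stands for the one at ωB97M-V/def2-TZVP, give or take 0.4 kcal/mol, as far as that span reaches from the median; the margin tells how well the one level can stand in for the other in this class, not how accurate either is. On this step: -25.6 kcal/mol less 2.0 kcal/mol gives -27.6 kcal/mol; the calculation at ωB97M-V/def2-TZVP has -27.7 kcal/mol; the difference, 0.1 kcal/mol, is inside the margin.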